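`C[C@H:5]1[CH:1]=[C:3](c2cc(F)cc(F)c2)[CH2:8][N:4]=[N:7]1>>C/[CH:5]=[CH:1]\[C:3](c1cc(F)cc(F)c1)=[CH2:8].[N:4]#[N:7]`

`C[C@@H:5]1[CH:1]=[C:3](C(=O)C(F)(F)F)[CH2:8][N:4]=[N:7]1>>C/[CH:5]=[CH:1]\[C:3](C(=O)C(F)(F)F)=[CH2:8].[N:4]#[N:7]`

As drawn, from left to right, either reaction is a retro-Diels-Alder loss of dinitrogen from a 3,6-dihydropyridazine to a diene.

Same in both the 3,5-difluorophenyl member and the trifluoroacetyl member: the starting molecule is a six-membered ring with two neighbouring nitrogens joined by a double bond. Going round it, C5 carries a methyl group and one hydrogen and is bonded to N7; N7 is double-bonded to N4; N4 is bonded to the methylene carbon C8; C8 is bonded to C3; C3 is double-bonded to C1; C1 is bonded back to C5. Two bonds break, C5-N7 and C8-N4, and the drawing has no bond forming between atoms that were apart. The remaining changes are among bonds already there: C1-C3 drops to a single bond, C5-C1 rises to a double bond, C3-C8 rises to a double bond, and N4-N7 rises to a triple bond.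

The one change between the members is the group on C3. In the 3,5-difluorophenyl member it is a benzene ring bonded to C3 through a ring carbon, with a fluorine at both positions meta to that carbon. In the trifluoroacetyl member it is a carbonyl group bonded to C3 through its carbon, with a trifluoromethyl group on the other side of that carbon. C3 is an end of neither breaking bond and keeps its three neighbours; it is directly bonded to C8, which loses N4, and stands two bonds from C5. Products in each case: dinitrogen from N4 and N7, and an open-chain diene on the carbon chain C8, C3, C1, C5, still carrying the group on C3 and the methyl group on C5, drawn with the methyl group and C3 cis across C5-C1.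

At 1.0 kcal/mol or less a gap counts as too close to call; the geometries come from the gas phase for both media; electronic energy and the level B3LYP-D3(BJ)/def2-SVP apply to every barrier here; the two barriers have the same kind of zero: the reactant at its lowest located minimum.

The 3,5-difluorophenyl member's barrier stands at 13.7 kcal/mol and the trifluoroacetyl member's at 12.0 kcal/mol in the gas phase, a gap of 1.7 kcal/mol with the trifluoroacetyl member as the lower.

In a conductor-like polarizable continuum model of toluene one finds a barrier of 15.0 kcal/mol for the 3,5-difluorophenyl member and of 13.1 kcal/mol for the trifluoroacetyl member: the two lie 1.9 kcal/mol apart, and the trifluoroacetyl member has the lower barrier.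

Going from the gas phase to the conductor-like model of toluene, the barrier of the 3,5-difluorophenyl member moves by +1.3 kcal/mol, that of the trifluoroacetyl member by +1.1 kcal/mol: the gap (the trifluoroacetyl member's barrier less the 3,5-difluorophenyl member's) goes from -1.7 kcal/mol to -1.9 kcal/mol and so moves by 0.2 kcal/mol.

Over 315 counted pairs, made of 253 reactions of this class, a single barrier moves by a median of 1.1 kcal/mol, the gap of a pair by a median of 0.2 kcal/mol, signs left aside; eight of ten gaps stay within 0.4 kcal/mol; among the 144 pairs with a called gap in the gas phase the order is the same in the conductor-like model of toluene for 127, the other way round for none and too close to call for 17; the count takes in this pair too.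

With a further pair of the class in view, the gap in the conductor-like model of toluene is estimated as the gap in the gas phase, plus or minus 0.4 kcal/mol in eight cases of ten; a single barrier is another matter: its median move, 1.1 kcal/mol, is at least twice the gap's, 0.2 kcal/mol; the 0.4 kcal/mol comes from the spread of the gaps' moves and says nothing of the error of the continuum model.

This pair's own move of the gap, 0.2 kcal/mol, lies within the 0.4 kcal/mol that covers eight cases of ten; the pair's order holds: the trifluoroacetyl member has the lower barrier in the gas phase and in the conductor-like model of toluene.

How often such an estimate holds was counted on some computed cases of the class; for further cases it may hold less often.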